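Picture yourself in the forecaster's seat. What did it have to look at? Two drawn molecules, the drawn product, the list of bonds that change and the method to be used; it had no energy, no length and no optimised geometry. To name the players, partner A is `[H]/[N:6]=C(/C)C=C`, which bears N6 and H6, and partner B is `[N:2]#[N:9]`, which bears N2 and N9. In the drawings N6 carries H6 and is doubly bonded to a carbon that also bears a methyl group and a vinyl group. N2 and N9 are joined by a triple bond. In the product N6 is bonded to N2, and H6 has moved to N9. So N6-H6 breaks, N6-N2 forms and N9-H6 forms, and the four atoms N6, H6, N9 and N2 make a ring of four atoms at the transition state.

How did the reasoning go from there? The forecaster reasoned that partner B would be a very poor partner, because its triple bond is exceptionally strong and its lone pairs sit close to the nuclei. It reasoned that turning this bond into a double bond would cost a great deal and that the two new bonds would pay back only part of it. The vinyl and methyl groups, in the forecaster's view, were too remote from the migrating hydrogen to help the barrier. A four-centre addition with a hydrogen shifting across one edge of the ring was expected to be costly with any partner, and with this one the barrier should be very high. The forecaster inferred from the expected energy cost that the transition state should look like the product. It expected the new nitrogen-nitrogen bond to be fairly short there and the new bond to hydrogen to be well advanced.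

Now you can turn to the optimised saddle point, geometry first. Where is the hydrogen? The structure has N9-H6 measuring 1.16 Å at the transition state, and the forecast of 1.32 Å for N9-H6 is 0.16 Å longer than the calculated value. And the heavy atoms? Between them the calculation finds N6-N2 measuring 1.98 Å; here the forecast of 1.72 Å for N6-N2 is 0.26 Å shorter than the calculated value. The old bond to hydrogen shows up as N6-H6 measuring 1.62 Å.

How far along are these bonds? One convention before you read on: bond orders are Wiberg bond orders in the IAO basis and charges are IAO charges, at B3LYP-D3(BJ)/def2-SVP. For the bond that gives up the hydrogen, N6-H6 has covered 71% of the way to its product bond order at the transition state, and for the bond that receives it, N9-H6 has covered 70% of the way to its product bond order. For the nitrogen-nitrogen contact, N6-N2 has covered 56% of the way to its product bond order. On average the three forming and breaking bonds stand at 66% of their change in bond order. On the position of the saddle point, the blind forecast that the transition state would be late holds: the transition state is late.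

That leaves the height. A second convention is needed: the level is M06-2X/def2-TZVP//B3LYP-D3(BJ)/def2-SVP in the gas phase and the energies are given in electronic energy, unless something else is named; a barrier is counted from the complex of the two partners. Computed in this way, the step has a 96.0 kcal/mol barrier in electronic energy above the complex of the two partners at M06-2X/def2-TZVP//B3LYP-D3(BJ)/def2-SVP in the gas phase. The blind forecast of 70.0 kcal/mol for the barrier in electronic energy above the complex of the two partners at M06-2X/def2-TZVP//B3LYP-D3(BJ)/def2-SVP in the gas phase lies 26.0 kcal/mol under the calculated value.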